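As drawn, the tert-butyl member is `CC(C)(C)[N:2]=[N+:8]=[N-:9].C[C:1]#[C:3]Br>>CC(C)(C)[n:2]1[n:8][n:9][c:3](Br)[c:1]1C` and the 4-cyanophenyl member is `N#Cc1ccc([N:2]=[N+:8]=[N-:9])cc1.C[C:1]#[C:3]Br>>C[c:1]1[n:2](-c2ccc(C#N)cc2)[n:8][n:9][c:3]1Br`. Both share one partner, `C[C:1]#[C:3]Br`, in which C1 carries a methyl group and C3 carries the bromine. In each member two bonds form, N2-C1 and N9-C3, and they close a ring of five atoms: N2, N8, N9, C3 and C1.

The one change is the group on N2. The tert-butyl group joins N2 through a carbon bearing three methyl groups. The 4-cyanophenyl group joins it through a carbon of a six-membered ring, with the cyano group on the opposite ring carbon. The change therefore sits directly on an atom that gains a bond. N9 stands at the other end of the chain, with N8 between, and carries no group at all.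

What has to be known? Does swapping the group on N2 touch the barrier, and by how much? Does it alter the new bond at N2, the new bond at N9, or neither? And where does each member end up?

A barrier means nothing until its terms are stated, and for all that comes, unless the sentence names something else, read every energy as electronic energy at ωB97M-V/def2-TZVP on geometries from B3LYP-D3(BJ)/def2-SVP in the gas phase and every barrier as measured from the separated molecules. In the calculation, from the tert-butyl member to the 4-cyanophenyl member the barrier in electronic energy above the separated molecules at ωB97M-V/def2-TZVP//B3LYP-D3(BJ)/def2-SVP in the gas phase goes down by 1.2 kcal/mol, from 22.8 kcal/mol to 21.6 kcal/mol.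

A barrier is a single number, and it leaves open how the bonds stand at the saddle point. To look there, one convention is needed: by bond order is meant the Wiberg bond order in the IAO basis, at B3LYP-D3(BJ)/def2-SVP. The changed group sits on N2, and the question to put is how N2-C1 stands against N9-C3 in each member. The computed structures settle it for one member: at the transition state of the tert-butyl member, N9-C3 and N2-C1 are about equally far along. The other member gets the same test, and N9-C3 and N2-C1 are about equally far along at the transition state of the 4-cyanophenyl member.

That compares the bonds within each member. What of the comparison across the pair? Here the two members are about the same in the mean share of their change in bond order that the two forming bonds have made, the share of its change in bond order that N2-C1 has made, the share of its change in bond order that N9-C3 has made and the synchronicity, all at the transition state. And where on the path does the saddle point stand? The optimised structures place it: the transition state is early in both members.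

Where does each step end? Both products hold the finished ring, with the varied group on N2, and for these two products the reaction energy in electronic energy between the separate, relaxed molecules of the two sides at ωB97M-V/def2-TZVP//B3LYP-D3(BJ)/def2-SVP in the gas phase for the tert-butyl member, -74.9 kcal/mol, is lower than that for the 4-cyanophenyl member, -72.9 kcal/mol.

A sceptic still asks how far the effect on the barrier hangs on the method. In the calculation that supplied the geometries, the barrier in electronic energy above the separated molecules at B3LYP-D3(BJ)/def2-SVP in the gas phase for the 4-cyanophenyl member, 16.0 kcal/mol, is lower than that for the tert-butyl member, 17.6 kcal/mol.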